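The forecaster could see the drawn structures, the list of bonds that change, the method and the medium; it could see no energy, no length and no bond order. The reactant `C[C:3]1(C)[C:5](=O)[C:2](C)(C)[C:4]1=N` is a ring of four carbon atoms. C5 carries the oxygen atom, C4 carries the imine nitrogen atom, and C2 and C3 each carry two methyl groups. Each of the two methyl-bearing carbons is joined to both C4 and C5. The products are `C[C:3](C)=[C:5]=O` and `C[C:2](C)=[C:4]=N`, so the ring must come apart into two pieces. C3-C4 breaks and C2-C5 breaks. C3-C5 rises to a double bond, and C2-C4 rises to a double bond likewise. The pair C3 and C5 leaves with the oxygen atom, the pair C2 and C4 with the nitrogen atom.

The forecaster reasoned that two single bonds are traded for two double bonds inside cumulated units. It reasoned further that one molecule becomes two, so the reaction should cost energy and the barrier should be large. The four methyl groups were thought to ease the opening, because they should steady the character that develops on C2 and C3 as the bonds stretch. Even with that help the forecaster expected a cleavage that asks for a large investment of energy. On the geometry, the forecaster argued that the two breaking bonds should stretch unequally. It thought of oxygen as the stronger acceptor of the two heteroatoms, so the oxygen-bearing fragment should develop readily. From this the forecaster inferred that C2-C5 would be the more stretched bond at the saddle point, while C3-C4 would be only a little beyond its normal length. With an energy-consuming reaction and both bonds partly broken, the forecaster judged that the transition state would lie midway along the path.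

The geometry comes before the energy. In the optimised reactant the two bonds start alike, with C3-C4 measuring 1.55 Å at the reactant end of the path and C2-C5 measuring 1.55 Å. At the saddle point, where the reacting atoms form a ring of four atoms, the calculation finds C3-C4 measuring 2.77 Å at the transition state. The forecast of 1.85 Å for C3-C4 is 0.92 Å shorter than the calculated value. The other ring bond appears in the same structure with C2-C5 measuring 1.74 Å. For this second distance, the forecast of 2.15 Å for C2-C5 is 0.41 Å longer than the calculated value.

How far each bond has changed is the next question, and a convention is needed for it: charges are IAO charges and bond orders are Wiberg bond orders in the IAO basis. The saddle point has a C3-C4 bond order of 0.10 at the transition state and a C2-C5 bond order of 0.63. The two bonds that remain in the fragments show a C3-C5 bond order of 1.48 and a C2-C4 bond order of 1.23. Expressed as progress, C3-C4 has covered 89% of the way to its product bond order, whereas C2-C5 has covered 31% of the way to its product bond order. The computed path adds that the path has a single stage, and on average the two breaking bonds stand at 60% of their change in bond order at the transition state. Regarding the place of the saddle point on the path, the blind forecast that the transition state would be central does not hold: this is a late transition state.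

The energy remains. Its convention is stated once: what follows is electronic energy at B3LYP-D3(BJ)/def2-SVP in the gas phase wherever nothing else is named, with each barrier counted from the minimum at the reactant end of the path. The two minima at the ends of the path are separated by a reaction energy in electronic energy between the minima at the two ends of the path at B3LYP-D3(BJ)/def2-SVP in the gas phase that comes to 30.2 kcal/mol. Single points on the same geometries yield a 59.3 kcal/mol barrier in electronic energy above the minimum at the reactant end of the path at ωB97M-V/def2-TZVP//B3LYP-D3(BJ)/def2-SVP in the gas phase. A second functional returns a 54.8 kcal/mol barrier in electronic energy above the minimum at the reactant end of the path at M06-2X/def2-TZVP//B3LYP-D3(BJ)/def2-SVP in the gas phase. At the level of the geometry itself the climb to the saddle point is a 52.1 kcal/mol barrier in electronic energy above the minimum at the reactant end of the path at B3LYP-D3(BJ)/def2-SVP in the gas phase. The blind forecast of 48.0 kcal/mol for the barrier in electronic energy above the minimum at the reactant end of the path at B3LYP-D3(BJ)/def2-SVP in the gas phase lies 4.1 kcal/mol under the calculated value.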